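`c1cc([N+:9]#[C-:4])co1.CO[c:3]1[n:6][n:5][c:8](OC)[n:10][n:11]1`

Bonds to make: C4-C3 and C4-C8, both from the same carbon. Nothing on the drawn list breaks outright, but plenty gets rearranged. The reaction as drawn: `c1cc([N+:9]#[C-:4])co1.CO[c:3]1[n:6][n:5][c:8](OC)[n:10][n:11]1>>CO[C@@:3]12[C:4](=[N:9]c3ccoc3)[C@@:8](OC)([N:5]=[N:6]1)[N:10]=[N:11]2`

As drawn, from left to right, this step is a [4+1] cycloaddition of an isocyanide to a 1,2,4,5-tetrazine.

Going through the partners one at a time. In `c1cc([N+:9]#[C-:4])co1` a furan ring, five-membered with one oxygen, carries the isocyano group through N9. N9 has the formal plus charge, and the terminal carbon C4 has the formal minus. The other partner, `CO[c:3]1[n:6][n:5][c:8](OC)[n:10][n:11]1`, is a six-membered ring with four nitrogens and two methoxy groups. C3 and C8 carry those methoxy groups and are not neighbours: C3 is joined to N6 and N11, C8 to N5 and N10.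

Now the drawn product. The old six-membered ring stays, with a one-atom bridge across it. That bridge is C4, which ends up joined to C3, C8 and N9. So C4 alone has to reach both ring carbons. Bookkeeping for the rest of the ring: N5-N6 and N11-N10 rise to double bonds, while C3-N6, C3-N11, N10-C8 and C8-N5 drop to single bonds. C4-N9 is drawn triple on the left and double on the right. C3 and C8 each end with four single bonds, one of them to the methoxy oxygen.

Conventions for these notes: unless something else is named, barriers are counted from the complex of the two partners and given in electronic energy, in the gas phase, at B3LYP-D3(BJ)/def2-SVP. Also, by bond order is meant the Wiberg bond order in the IAO basis.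

Walking the path now, keep an eye on C4 and its distances to C3 and C8. The point at 3% of the stretch of the path in which the bonds change has an electronic energy at B3LYP-D3(BJ)/def2-SVP in the gas phase of 11.5 kcal/mol above the complex of the two partners, with 2.52 Å for C4-C3 (bond order 0.05), 2.60 Å for C4-C8 (0.05).

Where does the transition state lie? The transition state lies at 51% of the stretch of the path in which the bonds change.

How high does it stand? The calculation gives a barrier of 26.5 kcal/mol above the complex of the two partners, in electronic energy at B3LYP-D3(BJ)/def2-SVP in the gas phase, next to a barrier of 28.0 kcal/mol above the complex of the two partners, in electronic energy at ωB97M-V/def2-TZVP//B3LYP-D3(BJ)/def2-SVP in the gas phase.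

What is its position, judged by bond order? At the transition state the two forming bonds stand, on average, at 48% of their change in bond order; under 40% counts as early and over 60% as late, so it is central; the per cent of the stretch measures something else, the place on the way.

The path has a single stage.

Back to C4 and the two ring carbons, C3 and C8. The point at 76% of the stretch of the path in which the bonds change has an electronic energy at B3LYP-D3(BJ)/def2-SVP in the gas phase of 20.8 kcal/mol above the complex of the two partners, with 1.79 Å for C4-C3 (bond order 0.64), 1.64 Å for C4-C8 (0.75).

At 76% of that stretch the path is not yet at its end: the energy there lies 8.9 kcal/mol above the minimum at the product end of the path. The step has a reaction energy of 11.9 kcal/mol between the minima at the two ends of the path, in electronic energy at B3LYP-D3(BJ)/def2-SVP in the gas phase.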